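In `C[CH:6]=[CH2:3].[H]/N=[CH:9]\[NH2:2]>>[H]/N=[CH:9]\[CH2:3][CH:6](C)[NH2:2]`, C3-C9 and C6-N2 have to be made and N2-C9 has to be broken: what does this step do to the two molecules, and what do I allow for on its barrier?

Sorted by what happens to the bonds, this step stands with steps that start from two molecules, from a public data set, recomputed alike, in which likewise a carbon-carbon bond forms, a carbon-nitrogen bond forms, a carbon-nitrogen bond breaks and a carbon-carbon double bond becomes a single bond. Of a structure only the changing bonds, and which of them have an atom in common, decide on membership; 10 non-hydrogen atoms is the largest member's size.

Take the two molecules in turn. One is propene: C3 is its terminal methylene end, with two hydrogens, and C6 is the inner alkene carbon, which carries one hydrogen and a methyl group. The other is formamidine: C9 carries one hydrogen, a double bond to an imine nitrogen with a hydrogen of its own, and the amino nitrogen N2 with its two hydrogens. The new bond C3-C9 joins the methylene end of propene to the amidine carbon. The new bond C6-N2 joins the amino nitrogen to the inner alkene carbon. N2-C9 breaks, and C6-C3 drops to a single bond. At the saddle point, the reacting atoms C3, C6, N2 and C9 form a ring of four atoms. The product is an open chain: C9 bears C3 where it bore N2, C3 is a methylene group between C9 and C6, and C6 bears the amino group N2 beside its methyl group and its hydrogen.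

Counted from the separated molecules: electronic energies, gas phase, geometries from B3LYP-D3(BJ)/def2-SVP throughout. This step's barrier reads 61.6 kcal/mol at M06-2X/def2-TZVP and 61.5 kcal/mol at ωB97M-V/def2-TZVP, a move by -0.1 kcal/mol. Its class, 217 steps computed alike, has a median of -0.9 kcal/mol for that change, with eight of ten from -2.0 kcal/mol to +0.2 kcal/mol: this step lies inside that span. The class's median move, -0.9 kcal/mol, is smaller than the allowance, so it is the allowance that counts; for a next step of this class computed alike, add the class's median to its barrier at M06-2X/def2-TZVP and allow 1.1 kcal/mol either way for the barrier at ωB97M-V/def2-TZVP: of the steps counted, eight of ten or more bear that out. Taken as it is, this step's barrier at M06-2X/def2-TZVP misses the one at ωB97M-V/def2-TZVP by 0.1 kcal/mol; once the median is added the distance is 0.8 kcal/mol (the sum: 60.7 kcal/mol): within the allowance; here the barrier at M06-2X/def2-TZVP taken as it is lies nearer than the sum. This step is itself among the 217 steps counted.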